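Exam question: follow the step `c1ccc([N-:8][N+:5]#[CH:3])cc1.c1csc([CH:7]=[O:1])c1>>c1ccc([N:8]2[N:5]=[CH:3][O:1][C@H:7]2c2cccs2)cc1` from the structures along its path, and state where its transition state lies and how high its barrier is.

Two bonds have to form: C3-O1 and N8-C7. Neither exists in the reactants, where C3 and N8 belong to one molecule and O1 and C7 to the other. Nothing has to break outright between two atoms. O1-C7 drops to a single bond. C3-N5 is drawn triple in the reactant and double in the ring.

The first reactant is a chain of three atoms. C3 stands at its end and carries one hydrogen, N5 stands in the middle with the formal positive charge, and N8 carries the formal negative charge and the phenyl ring. In the second reactant, C7 is the aldehyde carbon, bonded to one hydrogen, to O1 and to the thiophene ring, at the ring carbon next to sulfur. The product holds a five-membered ring. Its members, in sequence round the ring, are O1, C3, N5, N8 and C7, and the drawing leaves N5 and N8 with no formal charge.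

As drawn, from left to right, this step is a 1,3-dipolar cycloaddition of a nitrile imine to a carbonyl group.

Two conventions are needed to follow these changes along the path. What follows is electronic energy at B3LYP-D3(BJ)/def2-SVP in the gas phase wherever nothing else is named, with each barrier counted from the complex of the two partners. By bond order is meant the Wiberg bond order in the IAO basis. The path has a single stage.

The atoms to watch along the path are the pairs C3 and O1, N8 and C7. In the calculation, 2% into the stretch of the path in which the bonds change, the electronic energy at B3LYP-D3(BJ)/def2-SVP in the gas phase stands at 4.4 kcal/mol above the complex of the two partners; C3-O1 is 2.42 Å long (bond order 0.07), N8-C7 is 2.62 Å long (0.07).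

Where does the transition state lie on this path? The transition state comes at 31% of the stretch of the path in which the bonds change.

How far have the bond changes come at this transition state? Judged by how far the bond changes have come at the transition state, 25% on average (under 40% early, over 60% late), the transition state is early; the per cent of the stretch says where it lies on the way, which is another measure.

How high is the transition state? The path itself has a barrier in electronic energy above the complex of the two partners at B3LYP-D3(BJ)/def2-SVP in the gas phase that comes to 10.2 kcal/mol. Beside it stands a barrier in electronic energy above the complex of the two partners at ωB97M-V/def2-TZVP//B3LYP-D3(BJ)/def2-SVP in the gas phase that comes to 12.2 kcal/mol.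

The bonds to read next are again C3-O1 and N8-C7. 50% into the stretch of the path in which the bonds change, the electronic energy at B3LYP-D3(BJ)/def2-SVP in the gas phase stands at 2.2 kcal/mol above the complex of the two partners; C3-O1 is 1.63 Å long (bond order 0.72), N8-C7 is 2.28 Å long (0.36). The point at 50% of that stretch is not the path's end: its energy stands 40.2 kcal/mol above the minimum at the product end of the path. The calculation gives the step a reaction energy in electronic energy between the minima at the two ends of the path at B3LYP-D3(BJ)/def2-SVP in the gas phase that comes to -38.0 kcal/mol.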